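`[CH:9]#[N+:3][O-:1].C[C:8](C)=[CH2:7]`

Start with the drawings. The dipole is a chain of C9, N3 and O1, drawn with a triple bond from C9 to N3, a formal positive charge on N3 and a formal negative charge on O1. In `[CH:9]#[N+:3][O-:1]` C9 carries a hydrogen, and in `[O-:1][N+:3]#[C:9]c1cccc(F)c1` C9 carries a 3-fluorophenyl ring, with the fluorine meta to the point of attachment. The alkene is `[CH2:7]=[C:8](C)C` in both members: C8 carries two methyl groups, C7 is a plain methylene end, and a double bond joins them. C9-C8 forms and O1-C7 forms, C9-N3 drops to a double bond, and C8-C7 drops to a single bond. The product `C[C:8]1(C)[CH2:7][O:1][N:3]=[C:9]1c1cccc(F)c1`, or `C[C:8]1(C)[CH:9]=[N:3][O:1][CH2:7]1` for the hydrogen member, holds a five-membered ring of C8, C9, N3, O1 and C7. The group that varies sits directly on C9, an atom that takes on one of the two new bonds, and the carbon at the other end of that bond carries the two methyl groups.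

The forecaster reasoned that the ring would conjugate with the carbon-nitrogen-oxygen unit in the separated dipole. It expected that conjugation to be partly lost at the transition state. The forecaster argued that the forming bond would bring the ring up against the two methyl groups, where a hydrogen would slip past. The forecaster expected the hydrogen member to have the lower barrier, with a clear gap between the two.

What follows is electronic energy at ωB97M-V/def2-TZVP on geometries from B3LYP-D3(BJ)/def2-SVP in the gas phase wherever nothing else is named, with each barrier counted from the separated molecules. The blind forecast that the hydrogen member would have the lower barrier does not hold: the barrier in electronic energy above the separated molecules at ωB97M-V/def2-TZVP//B3LYP-D3(BJ)/def2-SVP in the gas phase for the 3-fluorophenyl member, 17.4 kcal/mol, is lower than that for the hydrogen member, 18.6 kcal/mol. On the size of the separation, the blind forecast of 3.5 kcal/mol for the gap by which the hydrogen member would lie below the other, both barriers taken in electronic energy above the separated molecules at ωB97M-V/def2-TZVP//B3LYP-D3(BJ)/def2-SVP in the gas phase, came out 4.7 kcal/mol too large. Set side by side in the calculation, the barrier in electronic energy above the separated molecules at ωB97M-V/def2-TZVP//B3LYP-D3(BJ)/def2-SVP in the gas phase of the 3-fluorophenyl member lies 1.2 kcal/mol below that of the hydrogen member.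

Now the two transition states, bond by bond. Bond orders are Wiberg bond orders in the IAO basis and charges are IAO charges, at B3LYP-D3(BJ)/def2-SVP. Where on the path do they sit? The transition state is early in both members. At the carbon that bears the changed group, C9-C8 at the transition state of the hydrogen member, 2.19 Å, is shorter than that bond at the transition state of the 3-fluorophenyl member, 2.23 Å. At the oxygen end of the ring, O1-C7 at the transition state of the 3-fluorophenyl member, 2.23 Å, is shorter than that bond at the transition state of the hydrogen member, 2.36 Å. Back on the carbon with the changed group, the charge on C9 at the transition state of the hydrogen member, -0.15 e, is more negative than that at the transition state of the 3-fluorophenyl member, 0.00 e. Elsewhere in the ring, the two members are about the same in the charge on O1, the charge on C8 and the charge on C7, all at the transition state. On to the products, the reaction energy in electronic energy between the separate, relaxed molecules of the two sides at ωB97M-V/def2-TZVP//B3LYP-D3(BJ)/def2-SVP in the gas phase for the hydrogen member, -46.2 kcal/mol, and that for the 3-fluorophenyl member, -46.3 kcal/mol, are about the same. Back to the barriers, the barrier in electronic energy above the separated molecules at B3LYP-D3(BJ)/def2-SVP in the gas phase for the hydrogen member, 14.1 kcal/mol, and that for the 3-fluorophenyl member, 13.4 kcal/mol, are about the same.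

Does a forming distance at the transition state go along with the barrier here?

In this pair the lower barrier in electronic energy above the separated molecules at ωB97M-V/def2-TZVP//B3LYP-D3(BJ)/def2-SVP in the gas phase goes with the shorter O1-C7 distance at the transition state.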